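`CC(=O)N(C)[C@@H]1C[C@H:1]2[CH:9]=[CH:8][C@@H:7]1[N:6]=[N:4]2>>CC(=O)N(C)[C@@H]1C[CH:1]=[CH:9][CH:8]=[CH:7]1.[N:4]#[N:6]`

`C1CC1[C@@H]1C[C@H:1]2[CH:9]=[CH:8][C@@H:7]1[N:6]=[N:4]2>>C1CC1[C@@H]1C[CH:1]=[CH:9][CH:8]=[CH:7]1.[N:4]#[N:6]`

Each of the two reactions drawn here, read from left to right, is a retro-Diels-Alder loss of dinitrogen from the bridged adduct of an azine and an alkene or allene.

The single change between the two structures is the group on one saturated ring carbon: the acetyl(methyl)amino member carries there an amide nitrogen bearing an acetyl and a methyl group, and the cyclopropyl member carries a three-membered carbon ring, attached through one of its carbons. Each reactant is a bridged bicycle built from six-membered rings. In both members, the bridgehead carbons C1 and C7 are linked by three bridges of two atoms each: the azo unit N4-N6, the alkene unit C8-C9, and a saturated bridge of a methylene and the carbon that bears the group. The drawing places that carbon directly on C7, a reacting atom, and the methylene stands between it and C1. The group therefore sits next to a reacting atom, and the carbon that bears it appears on neither list of changing bonds. In both members, C1-N4 and N6-C7 break. No new bond joins atoms that were apart. C1-C9 rises to a double bond, and so does C7-C8; C8-C9 drops to a single bond, and N4-N6 becomes the triple bond of dinitrogen. The products of each member are dinitrogen and a cyclohexadiene that keeps the group on the same ring carbon.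

Both media use one set of geometries, optimised in the gas phase; both members' barriers are counted from the reactant at its lowest located minimum; every barrier below is an electronic energy at B3LYP-D3(BJ)/def2-SVP; no lower barrier is named where the two lie within 1.0 kcal/mol.

In the gas phase the barrier is 8.3 kcal/mol for the acetyl(methyl)amino member and 6.8 kcal/mol for the cyclopropyl member; between the two lies a gap of 1.5 kcal/mol, the cyclopropyl member being the lower.

In a conductor-like polarizable continuum model of toluene one finds a barrier of 9.3 kcal/mol for the acetyl(methyl)amino member and of 7.9 kcal/mol for the cyclopropyl member: the cyclopropyl member has the lower barrier, by 1.4 kcal/mol.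

Between the gas phase and the conductor-like model of toluene the two barriers move by +1.0 kcal/mol (the acetyl(methyl)amino member) and +1.1 kcal/mol (the cyclopropyl member); with its sign, as the cyclopropyl member's barrier less the acetyl(methyl)amino member's, the gap reads -1.5 kcal/mol and then -1.4 kcal/mol: a move of 0.1 kcal/mol.

Over 416 counted pairs, made of 385 reactions of this class, a single barrier moves by a median of 1.0 kcal/mol, the gap of a pair by a median of 0.1 kcal/mol, signs left aside; eight of ten gaps stay within 0.2 kcal/mol; of the 71 pairs with a called gap in the gas phase the order is the same in the conductor-like model of toluene for 58, the other way round for none and too close to call for 13; the class's count takes in this pair too.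

Turning to a further pair of the class, the gap in the gas phase carries over to the conductor-like model of toluene as it is, within 0.2 kcal/mol in eight cases of ten; a barrier by itself moves by 1.0 kcal/mol in the median, at least twice as far as a gap (0.1 kcal/mol); these numbers are on the change of medium alone, not on how true the continuum model is.

With 0.1 kcal/mol, the move of this pair's gap lies within the allowance of 0.2 kcal/mol; the cyclopropyl member has the lower barrier in the gas phase and in the conductor-like model of toluene alike: the order holds.

How often such an estimate holds was counted on some computed cases of the class; for further cases it may hold less often.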